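Let us start from what is drawn. The diene partner is a furan, `N#Cc1ccoc1` in the cyano member and `Brc1ccoc1` in the bromo member, and the other partner is the same nitroso compound `CN=O` in both. The whole step for the cyano member is `N#C[c:6]1[cH:3][cH:5]o[cH:7]1.C[N:2]=[O:8]>>C[N:2]1[C@@H:5]2O[C@@H:7]([C:6](C#N)=[CH:3]2)[O:8]1`. Two bonds form: C5-N2 closes at one carbon beside the ring oxygen, and C7-O8 closes at the other. The group that we vary sits on C6. C6 itself takes no new bond, but it is joined directly to C7, the carbon that receives O8, and C5 lies further round the ring, beyond C3.

What would one say from the structures alone? The forecaster reasoned that the nitroso group would act as the electrophilic partner, so that the reaction should draw on the electron density of the furan. It argued that whatever pulls density out of the ring carbons should make the barrier higher. The cyano group was expected to pull by induction and by conjugation alike. The bromo group was expected to pull by induction only, and its lone pairs would give some density back to the ring. The forecaster expected the bromo member to have the lower barrier.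

Before any energy goes on the board, the convention: what follows is electronic energy at ωB97M-V/def2-TZVP on geometries from B3LYP-D3(BJ)/def2-SVP in the gas phase wherever nothing else is named, with each barrier counted from the separated molecules. On the order of the two members, the blind forecast that the bromo member would have the lower barrier holds: the barrier in electronic energy above the separated molecules at ωB97M-V/def2-TZVP//B3LYP-D3(BJ)/def2-SVP in the gas phase for the cyano member, 25.0 kcal/mol, is higher than that for the bromo member, 22.4 kcal/mol. We write the difference beside it: the barrier in electronic energy above the separated molecules at ωB97M-V/def2-TZVP//B3LYP-D3(BJ)/def2-SVP in the gas phase of the cyano member lies 2.6 kcal/mol above that of the bromo member. The blind forecast of 2.0 kcal/mol for the gap by which the bromo member would lie below the other, both barriers taken in electronic energy above the separated molecules at ωB97M-V/def2-TZVP//B3LYP-D3(BJ)/def2-SVP in the gas phase, came out 0.6 kcal/mol too small, which counts as a hit.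

Now we look at each saddle point, where the reacting atoms form a ring of six atoms, exo in both members. A word on the yardstick: the bond orders are of Wiberg's kind, in the IAO basis, at B3LYP-D3(BJ)/def2-SVP. The bond next to the varied group is C7-O8, and we ask how it stands against C5-N2. In the calculation C5-N2 is further along than C7-O8 at the transition state of the cyano member, and likewise C5-N2 is further along than C7-O8 at the transition state of the bromo member. As for the place along the path, the transition state is central in both members. Setting the two side by side, the two members are about the same in the mean share of their change in bond order that the two forming bonds have made, the share of its change in bond order that C5-N2 has made, the share of its change in bond order that C7-O8 has made and the synchronicity, all at the transition state.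

Where does the step end? For the products, the reaction energy in electronic energy between the separate, relaxed molecules of the two sides at ωB97M-V/def2-TZVP//B3LYP-D3(BJ)/def2-SVP in the gas phase for the cyano member, -5.9 kcal/mol, is higher than that for the bromo member, -8.5 kcal/mol. At the level of the geometries themselves, the barrier in electronic energy above the separated molecules at B3LYP-D3(BJ)/def2-SVP in the gas phase for the bromo member, 16.0 kcal/mol, is lower than that for the cyano member, 18.6 kcal/mol.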